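`C[S@@:6]([CH2:3][C:7](c1ccccc1)=[CH2:9])=[O:1]`

Five atoms, S6, C3, C7, C9 and O1, make up the ring in which the bonds change, and the step as drawn is `C[S@@:6]([CH2:3][C:7](c1ccccc1)=[CH2:9])=[O:1]>>C[S:6][O:1][CH2:9][C:7](c1ccccc1)=[CH2:3]`. As drawn, from left to right, this step is a [2,3]-sigmatropic rearrangement of an allylic sulfoxide or selenoxide (the Mislow-Evans type).

On the left, S6 carries a methyl group, O1 and the methylene carbon C3. C3 is joined to C7, which bears the phenyl group and is double-bonded to the methylene end C9. On the right, O1 stands between S6 and C9, and C3 is now the methylene end. Comparing the two sides, C9-O1 forms and C3-S6 breaks. C7-C3 rises to a double bond, C9-C7 drops to a single bond, and S6-O1 drops to a single bond. The phenyl group on C7 and the methyl group on S6 stay where they are.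

How long are C9-O1 and C3-S6 at the transition state? The optimised structure has 2.11 Å for C9-O1 and 2.47 Å for C3-S6 at the transition state. For comparison, the path has C3-S6 measuring 1.88 Å at the reactant end of the path and C9-O1 measuring 1.44 Å at the product end of the path.

The next questions concern bond orders and charges, and the charges are IAO charges and the bond orders are of Wiberg's kind, in the IAO basis, at B3LYP-D3(BJ)/def2-SVP. Which of the two bonds has come further? The saddle point shows a C9-O1 bond order of 0.33 at the transition state and a C3-S6 bond order of 0.37. C9-O1 stands at 34% of its change in bond order, and C3-S6 stands at 55% of its change in bond order. At the transition state, C9-O1 is less advanced than C3-S6.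

And the ring bonds whose drawn order changes? Here the calculation finds a C7-C3 bond order of 1.41 at the transition state, a C9-C7 bond order of 1.46 and an S6-O1 bond order of 1.17.

What happens to the charge on S6 and O1, the two atoms joined on both sides of the drawing? For sulfur the computed values are S6 with a charge of 1.04 e at the reactant end of the path and S6 with a charge of 0.69 e at the transition state. For oxygen the same two points show O1 with a charge of -0.87 e at the reactant end of the path and O1 with a charge of -0.70 e at the transition state.

Where between reactant and product does this saddle point lie? The two forming and breaking bonds have made 45% of their change in bond order on average, and this is a central transition state. The path has a single stage.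

How high is the climb to this point, and where does the step end? Here, unless something else is named, an energy here is a free energy (low modes after Grimme, 1 atm) at ωB97M-V/def2-TZVP on geometries from B3LYP-D3(BJ)/def2-SVP in the gas phase and a barrier is counted from the reactant at its lowest located minimum. The calculation gives a barrier that comes to 25.6 kcal/mol in free energy (low modes after Grimme, 1 atm) above the reactant at its lowest located minimum at ωB97M-V/def2-TZVP//B3LYP-D3(BJ)/def2-SVP in the gas phase. The step closes at `C=C(COSC)c1ccccc1` with a 2.0 kcal/mol reaction energy in free energy (low modes after Grimme, 1 atm) between the reactant and the product, each at its lowest located minimum at ωB97M-V/def2-TZVP//B3LYP-D3(BJ)/def2-SVP in the gas phase.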